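I read the two molecules as drawn. I take `CC/[CH:4]=[N+:8](/C)[O-:2]`. C4 carries an ethyl group and one hydrogen, and it is double-bonded to N8. N8 carries a methyl group and O2, with a formal positive charge on N8 and a formal negative charge on O2. Then I take `CC(C)[C:7]#[CH:9]`. C7 carries the isopropyl group. C9 carries one hydrogen. C7 and C9 share the triple bond.

The reacting ends are plain. C4 and O2 are the two ends of the nitrone unit. C7 and C9 are the two ends of the alkyne. Each end of one must bond to an end of the other, and there are two ways to pair them. Either way a ring of five atoms closes: C4, N8, O2 and the two alkyne carbons.

One way is `CC/[CH:4]=[N+:8](/C)[O-:2].CC(C)[C:7]#[CH:9]>>CC[C@@H:4]1[N:8](C)[O:2][C:7](C(C)C)=[CH:9]1`. C4-C9 forms and O2-C7 forms, C4-N8 drops to a single bond, and C7-C9 drops to a double bond. I call this the substituted carbon at oxygen path. Its product is `CC[C@H:4]1[CH:9]=[C:7](C(C)C)[O:2][N:8]1C`, with the isopropyl group on the ring carbon bonded to O2. The other way is `CC/[CH:4]=[N+:8](/C)[O-:2].CC(C)[C:7]#[CH:9]>>CC[C@H:4]1[N:8](C)[O:2][CH:9]=[C:7]1C(C)C`. C4-C7 forms and O2-C9 forms. This is the substituted carbon at carbon path. Its product is `CC[C@@H:4]1[C:7](C(C)C)=[CH:9][O:2][N:8]1C`, with the isopropyl group on the ring carbon bonded to C4, the carbon with the ethyl group.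

Before any number, I set down a forecaster's reasoning from these structures. The forecaster reasoned that the substituted carbon at oxygen path would keep the isopropyl group away from the ethyl group on C4. It reasoned that oxygen would be the smallest neighbour in the ring. The forecaster thought that the other path would bring the two alkyl groups against each other at the transition state. It argued that the electronic match would be worse there too. It judged that the two alkyl groups would be the main contributor. The forecaster expected that the substituted carbon at oxygen path would have the lower barrier. It expected a gap of a definite size between the two.

Now I turn to energies, and energies are given in electronic energy at ωB97M-V/def2-TZVP//B3LYP-D3(BJ)/def2-SVP in the gas phase and a barrier is counted from the separated molecules, unless something else is named. As to the two barriers, the blind forecast that the substituted carbon at oxygen path would have the lower barrier holds: the barrier in electronic energy above the separated molecules at ωB97M-V/def2-TZVP//B3LYP-D3(BJ)/def2-SVP in the gas phase on the substituted carbon at carbon path, 15.7 kcal/mol, is higher than that on the substituted carbon at oxygen path, 13.2 kcal/mol. The blind forecast of 2.5 kcal/mol for the gap by which the substituted carbon at oxygen path would lie below the other, both barriers taken in electronic energy above the separated molecules at ωB97M-V/def2-TZVP//B3LYP-D3(BJ)/def2-SVP in the gas phase, came out exactly right, which counts as a hit.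

I fix the result in plain terms. The barrier in electronic energy above the separated molecules at ωB97M-V/def2-TZVP//B3LYP-D3(BJ)/def2-SVP in the gas phase of the substituted carbon at carbon path lies 2.5 kcal/mol above that of the substituted carbon at oxygen path. The substituted carbon at oxygen path is favoured over the substituted carbon at carbon path, of the paths computed.

Then the transition states. I need bond orders and charges for them, and the bond orders are of Wiberg's kind, in the IAO basis and the charges are IAO charges, at B3LYP-D3(BJ)/def2-SVP. Where do the saddle points sit on their paths? The transition state is early in both paths. I compare the two paths at that point. The two paths are about the same in the mean share of their change in bond order that the two forming bonds have made and the charge on C4, all at the transition state.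

What differs, then? I start with synchronicity. The synchronicity at the transition state of the substituted carbon at oxygen path, 0.87, is smaller than that at the transition state of the substituted carbon at carbon path, 0.93. Next I look at the oxygen, the atom that forms a new bond on both paths. The charge on O2 at the transition state of the substituted carbon at oxygen path, -0.47 e, is more negative than that at the transition state of the substituted carbon at carbon path, -0.44 e. Now the alkyne carbons, one path at a time. The calculation has a charge of -0.29 e on C9 at the transition state of the substituted carbon at oxygen path and a charge of 0.02 e on C7. On the other side it has a charge of -0.10 e on C7 at the transition state of the substituted carbon at carbon path and a charge of -0.18 e on C9.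

I move on to the two products. The reaction energy in electronic energy between the separate, relaxed molecules of the two sides at ωB97M-V/def2-TZVP//B3LYP-D3(BJ)/def2-SVP in the gas phase on the substituted carbon at carbon path, -47.8 kcal/mol, is higher than that on the substituted carbon at oxygen path, -51.4 kcal/mol.

One more check on the barriers remains. The barrier in electronic energy above the separated molecules at B3LYP-D3(BJ)/def2-SVP in the gas phase on the substituted carbon at carbon path, 10.9 kcal/mol, is higher than that on the substituted carbon at oxygen path, 8.3 kcal/mol.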